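`N#CC[C:8](CC#N)=[S+:9][O-:3].C[C:4]#[CH:5]`

Start with the ring of five reacting atoms in which the bonds change: C8, S9, O3, C5 and C4. Here is the reaction as drawn: `N#CC[C:8](CC#N)=[S+:9][O-:3].C[C:4]#[CH:5]>>C[C:4]1=[CH:5][O:3][S:9][C:8]1(CC#N)CC#N`. Can you find those atoms in the drawing? On the left, C8 carries two arms, each a methylene with a cyano group on its end, and it is drawn double to S9. S9 bears the formal positive charge, and O3, bound to it, bears the negative one. In the alkyne, C4 holds the methyl group, C5 holds the hydrogen, and a triple bond joins them. As drawn, from left to right, this step is a 1,3-dipolar cycloaddition of a sulfine (a thiocarbonyl oxide) to an alkyne.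

What must change? Two bonds form, C8-C4 and O3-C5. C8-S9 drops to a single bond. C4-C5 is drawn double on the right. The product carries no formal charges, and it is a ring of five atoms with the methyl group on C4 and both arms on C8.

Now the question for today. How high is the barrier of this one saddle point? And when you quote it, which number do you mean: counted from where, and with which method?

Let us settle a convention. Barriers are counted from the separated molecules; unless something else is named they are given in electronic energy, in the gas phase, at ωB97M-V/def2-TZVP//B3LYP-D3(BJ)/def2-SVP. For this saddle point, the calculation finds a barrier of 25.2 kcal/mol in electronic energy above the separated molecules at ωB97M-V/def2-TZVP//B3LYP-D3(BJ)/def2-SVP in the gas phase.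

Is that the only number you can quote for it? Take the same structures and change the level alone. Keeping the structures of the saddle point and of the minima on both sides as B3LYP-D3(BJ)/def2-SVP gave them, the barrier in electronic energy above the separated molecules in the gas phase is 14.7 kcal/mol at B3LYP-D3(BJ)/def2-SVP, 22.9 kcal/mol at B3LYP/6-31G(d), 13.5 kcal/mol at B3LYP-D3(BJ)/6-31G(d), 21.9 kcal/mol at PBE0-D3(BJ)/def2-TZVP and 25.2 kcal/mol at ωB97M-V/def2-TZVP.

How does each of these stand against the level that produced the geometries? Go through them in turn. In electronic energy in the gas phase, the change from B3LYP-D3(BJ)/def2-SVP to B3LYP/6-31G(d)//B3LYP-D3(BJ)/def2-SVP raises the barrier, counted from the separated molecules, by 8.2 kcal/mol. Next, in electronic energy in the gas phase, the change from B3LYP-D3(BJ)/def2-SVP to B3LYP-D3(BJ)/6-31G(d)//B3LYP-D3(BJ)/def2-SVP lowers the barrier, counted from the separated molecules, by 1.2 kcal/mol. Then, in electronic energy in the gas phase, the change from B3LYP-D3(BJ)/def2-SVP to PBE0-D3(BJ)/def2-TZVP//B3LYP-D3(BJ)/def2-SVP raises the barrier, counted from the separated molecules, by 7.2 kcal/mol.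

And where does the step lead? The path ends at a reaction energy of -53.7 kcal/mol in electronic energy between the minima at the two ends of the path at B3LYP-D3(BJ)/def2-SVP in the gas phase. The step also shows a reaction energy of -45.3 kcal/mol in electronic energy between the minima at the two ends of the path at ωB97M-V/def2-TZVP//B3LYP-D3(BJ)/def2-SVP in the gas phase.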